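In the reaction as drawn, `C[C:6](/[CH:3]=[N:2]/c1ccoc1)=[N+:1]=[N-:7]>>C[c:6]1[cH:3][n:2](-c2ccoc2)[n:7][n:1]1`, a methyl group sits on C6, the carbon joined to the imine carbon C3. The step drawn here, read from left to right, is a ring closure of an alpha-diazoimine to a 1,2,3-triazole. The reactant is one open-chain molecule. C6 also carries the diazo unit, with the formally positive N1 bound to C6 and the formally negative N7 at the end of the chain. C3 bears one hydrogen, is joined to C6 by a single bond and is joined to N2 by a double bond. N2 carries a furan ring, attached through a ring carbon that is not adjacent to the ring oxygen. The new bond is N2-N7, which joins the imine nitrogen to the terminal diazo nitrogen. In the structure drawn with alternating bonds, N2-C3 and C6-N1 drop to single bonds and C3-C6 gains double-bond character. The product is a neutral five-membered ring made up of C6, C3, N2, N7 and N1, and the formal charges of the diazo unit are gone. N2 now has three neighbours: C3, N7 and the furan carbon. N7 now has two, N1 and N2. The two barriers told here count from the minimum at the reactant end of the path; in this class one molecule passes through the saddle point; all at B3LYP-D3(BJ)/def2-SVP, geometries and harmonic frequencies too, as an ideal gas at 298.15 K and 1 atm. From electronic to Gibbs free energy a barrier adds three changes: zero-point energy, thermal enthalpy, and entropy times minus the temperature. A barrier of 8.0 kcal/mol in free energy stands beside this step's electronic barrier of 7.2 kcal/mol: the correction is +0.8 kcal/mol. By itself the entropy term is +1.6 kcal/mol: on one molecule's way to the saddle point, translation and nearly all rotation stay as they were. With 39 of the class's steps counted the median correction is +0.8 kcal/mol; four in five range from +0.2 kcal/mol to +1.1 kcal/mol; the step told here lies inside that range. With only the electronic barrier of a further step in hand: add 0.8 kcal/mol, keep 0.6 kcal/mol as margin; at least four of five counted steps lay inside. For this step the sum is 8.0 kcal/mol, the computed barrier 8.0 kcal/mol: a gap of 0.0 kcal/mol, inside the margin.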